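Start with the drawings. The diene `[CH2:7]=[C:8](C)/[CH:4]=[CH:2]/Cl` carries a chlorine on its end carbon C2 and a methyl group on C8, and C8 stands next to the other end, the methylene carbon C7. The alkene partner `[CH2:5]=[CH:1]C=O` has a bare methylene end, C5, and its other alkene carbon, C1, bears a formyl group. The whole step, with labels: `C[C:8](=[CH2:7])/[CH:4]=[CH:2]/Cl.O=C[CH:1]=[CH2:5]>>C[C:8]1=[CH:4][C@@H:2](Cl)[C@@H:1](C=O)[CH2:5][CH2:7]1`. Two bonds form, C7-C5 and C2-C1, and the product has a six-membered ring. In that ring C8-C4 rises to a double bond, while C7-C8, C4-C2 and C5-C1 drop to single bonds. The second member, `[CH2:5]=[CH:1]C(=O)C(F)(F)F`, puts a trifluoroacetyl group on C1 in place of the formyl group. The varied group therefore sits directly on an atom that gains a bond, and the diene stays the same.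

What would one guess from this alone? The forecaster reasoned that the methyl group would donate and the chlorine would roughly offset it, and that the acceptor strength of the alkene partner would set the barrier. The forecaster thought the three fluorines would draw density out of the carbonyl carbon; that pull should lower the empty orbital of the conjugated alkene and give a better orbital match with the diene. A formyl group was thought to be a strong acceptor already. The forecaster judged that the trifluoromethyl group and the chlorine on C2 might erode part of the electronic gain. The forecaster concluded that the trifluoroacetyl member would have the lower barrier by a moderate margin, since the formyl group should already be quite activating.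

Unless something else is named, an energy here is an electronic energy at ωB97M-V/def2-TZVP on geometries from B3LYP-D3(BJ)/def2-SVP in the gas phase, and a barrier is counted from the separated molecules. The blind forecast that the trifluoroacetyl member would have the lower barrier holds: the barrier in electronic energy above the separated molecules at ωB97M-V/def2-TZVP//B3LYP-D3(BJ)/def2-SVP in the gas phase for the formyl member, 15.6 kcal/mol, is higher than that for the trifluoroacetyl member, 11.5 kcal/mol. On the size of the margin, the blind forecast of 2.5 kcal/mol for the gap by which the trifluoroacetyl member would lie below the other, both barriers taken in electronic energy above the separated molecules at ωB97M-V/def2-TZVP//B3LYP-D3(BJ)/def2-SVP in the gas phase, came out 1.6 kcal/mol too small, which counts as a hit. In the calculation, the barrier in electronic energy above the separated molecules at ωB97M-V/def2-TZVP//B3LYP-D3(BJ)/def2-SVP in the gas phase of the trifluoroacetyl member lies 4.1 kcal/mol below that of the formyl member.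

Now the two transition states, each endo, with its reacting atoms in a ring of six and its carbonyl group s-cis to the reacting double bond C5-C1. By bond order is meant the Wiberg bond order in the IAO basis, at B3LYP-D3(BJ)/def2-SVP. The transition state is early in both members. The varied group stands on C1. The bond that C1 gains is C2-C1, and that is the one to look at next. For this bond, the share of its change in bond order that C2-C1 has made at the transition state of the formyl member, 17%, is larger than that at the transition state of the trifluoroacetyl member, 11%. Then C7-C5 and the mean of the two forming bonds: the two members are about the same in the mean share of their change in bond order that the two forming bonds have made and the share of its change in bond order that C7-C5 has made, all at the transition state. How do the two forming bonds compare inside each member? At the transition state of the formyl member, C2-C1 is less advanced than C7-C5, and at the transition state of the trifluoroacetyl member, C7-C5 is further along than C2-C1. How evenly do they change? The synchronicity at the transition state of the trifluoroacetyl member, 0.40, is smaller than that at the transition state of the formyl member, 0.54.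

Now the far end of the step, the product side: the reaction energy in electronic energy between the separate, relaxed molecules of the two sides at ωB97M-V/def2-TZVP//B3LYP-D3(BJ)/def2-SVP in the gas phase for the formyl member, -47.0 kcal/mol, and that for the trifluoroacetyl member, -47.6 kcal/mol, are about the same. Finally, the barrier in electronic energy above the separated molecules at B3LYP-D3(BJ)/def2-SVP in the gas phase for the trifluoroacetyl member, 3.2 kcal/mol, is lower than that for the formyl member, 7.4 kcal/mol.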